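Two new bonds have to be made in `CO/[CH:3]=[CH:9]/[CH:2]=[CH:8]/C.CCOC(=O)[C:7]#[CH:1]>>CCOC(=O)[C:7]1=[CH:1][C@@H:3](OC)[CH:9]=[CH:2][C@H:8]1C`: C8-C7 forms and C3-C1 forms. Nothing is drawn as breaking outright. C8-C2 drops to a single bond, C9-C3 drops to a single bond, and C2-C9 rises to a double bond. C7-C1 is drawn triple on the left and double on the right. C3 carries the methoxy group, C8 the methyl group, C7 the ethyl ester group and C1 its hydrogen. The drawn product has a six-membered carbon ring made of C7, C1, C3, C9, C2 and C8.

The step drawn here, read from left to right, is a Diels-Alder reaction with an alkyne as the dienophile. Turning an acyl group about its bond to the alkyne carbon can give more than one saddle point, and only one of them is given here, so its barrier is not shown to be the lowest; in a check of twelve reactions of ester and ketone alkynes (b3lyp-d3bj with def2-svp, three starts each, one group turned) two or three were found, the next about as high as the lowest on ten.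

At the saddle point the reacting atoms form a ring of six atoms. That saddle point and the minima on both sides were optimised at B3LYP-D3(BJ)/def2-SVP, and each other level in these notes is a single point on those geometries. Two questions are open. How high is the saddle point above the separated molecules, and how far does that number differ from level to level? And what does the reaction energy come to at each level?

For the numbers, unless something else is named, an energy here is an electronic energy at B3LYP-D3(BJ)/def2-SVP in the gas phase and a barrier is counted from the separated molecules. The calculation gives a barrier that comes to 11.8 kcal/mol above the separated molecules, in electronic energy at B3LYP-D3(BJ)/def2-SVP in the gas phase. Beside that barrier stands a reaction energy of -64.0 kcal/mol between the separate, relaxed molecules of the two sides, in electronic energy at B3LYP-D3(BJ)/def2-SVP in the gas phase.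

Now the same functional on another basis set, which brings a barrier that comes to 15.0 kcal/mol above the separated molecules, in electronic energy at B3LYP-D3(BJ)/def2-TZVP//B3LYP-D3(BJ)/def2-SVP in the gas phase. The step itself comes out with a reaction energy of -56.2 kcal/mol between the separate, relaxed molecules of the two sides, in electronic energy at B3LYP-D3(BJ)/def2-TZVP//B3LYP-D3(BJ)/def2-SVP in the gas phase. In electronic energy in the gas phase, the change from B3LYP-D3(BJ)/def2-SVP to B3LYP-D3(BJ)/def2-TZVP//B3LYP-D3(BJ)/def2-SVP raises the barrier, counted from the separated molecules, by 3.2 kcal/mol.

Next is another pairing of functional and basis set, with a barrier that comes to 21.1 kcal/mol above the separated molecules, in electronic energy at B3LYP/6-31G(d)//B3LYP-D3(BJ)/def2-SVP in the gas phase. Its counterpart for the whole step is a reaction energy of -54.9 kcal/mol between the separate, relaxed molecules of the two sides, in electronic energy at B3LYP/6-31G(d)//B3LYP-D3(BJ)/def2-SVP in the gas phase. In electronic energy in the gas phase, the change from B3LYP-D3(BJ)/def2-SVP to B3LYP/6-31G(d)//B3LYP-D3(BJ)/def2-SVP raises the barrier, counted from the separated molecules, by 9.3 kcal/mol.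

Two further functionals remain, each with its own basis set. The first of them brings a barrier that comes to 16.0 kcal/mol above the separated molecules, in electronic energy at M06-2X/6-311+G(d,p)//B3LYP-D3(BJ)/def2-SVP in the gas phase, and the step comes out with a reaction energy of -62.7 kcal/mol between the separate, relaxed molecules of the two sides, in electronic energy at M06-2X/6-311+G(d,p)//B3LYP-D3(BJ)/def2-SVP in the gas phase. In electronic energy in the gas phase, the change from B3LYP-D3(BJ)/def2-SVP to M06-2X/6-311+G(d,p)//B3LYP-D3(BJ)/def2-SVP raises the barrier, counted from the separated molecules, by 4.2 kcal/mol.

The second of them brings a barrier that comes to 18.0 kcal/mol above the separated molecules, in electronic energy at ωB97M-V/def2-TZVP//B3LYP-D3(BJ)/def2-SVP in the gas phase. For the whole step it has a reaction energy of -63.4 kcal/mol between the separate, relaxed molecules of the two sides, in electronic energy at ωB97M-V/def2-TZVP//B3LYP-D3(BJ)/def2-SVP in the gas phase. In electronic energy in the gas phase, the change from B3LYP-D3(BJ)/def2-SVP to ωB97M-V/def2-TZVP//B3LYP-D3(BJ)/def2-SVP raises the barrier, counted from the separated molecules, by 6.2 kcal/mol.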